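For the reaction `Clc1ccc([N:3]=[N+:2]=[N-:1])cc1.C1CC1[C:5]#[CH:9]>>Clc1ccc(-[n:3]2[n:2][n:1][cH:9][c:5]2C2CC2)cc1`, how high is the barrier, and what does the transition state look like?

On seeing the structures, the forecaster reasoned that the linear azide would have to bend and the alkyne would have to distort toward the ring geometry before the new bonds gained strength. The step drawn here, read from left to right, is a 1,3-dipolar cycloaddition of an azide to an alkyne. Partner A is `[N-:1]=[N+:2]=[N:3]c1ccc(Cl)cc1`, which bears N1, N2 and N3, and partner B is `[CH:9]#[C:5]C1CC1`, which bears C5 and C9.

The structures show what must change. N1 is the terminal nitrogen, N2 the central one, and N3 the nitrogen bonded to the chlorophenyl ring. C5 bears the cyclopropyl group, and C9 is the terminal alkyne carbon with its hydrogen. Two bonds form, N3-C5 and N1-C9. The product is a ring of five atoms with the chlorophenyl and cyclopropyl groups on neighbouring ring atoms.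

The forecaster reasoned that the cyclopropyl group would sit exactly where N3 must approach. The barrier should therefore stand above that of a case with no group at that site. The forecaster mistook N1 for the more nucleophilic end, which in an azide is the substituted nitrogen, here N3, and thought that C9 would be the more accessible alkyne carbon. N1-C9 should therefore be the shorter of the two forming bonds at the transition state, and N3-C5 should be the longer one. Both were expected to stay long against their final lengths, yet the forecaster judged the bending and the distortion substantial enough to make the transition state central.

The calculation takes up these questions one at a time, beginning with the geometry. In the transition state the reacting atoms form a ring of five atoms. The saddle point carries a single imaginary frequency of 402i cm-1, and the path runs in one stage. Of the stretching of the two forming bonds in the imaginary mode, N3-C5 makes up 27%.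

The optimised structure has N3-C5 at 2.31 Å at the transition state; the forecast of 2.35 Å for N3-C5 came out 0.04 Å too long, which counts as a hit. The second forming bond appears as N1-C9 at 2.08 Å; the forecast of 2.15 Å for N1-C9 came out 0.07 Å too long, which counts as a hit. Against these stand N3-C5 at 1.37 Å at the product end of the path and N1-C9 at 1.36 Å.

The next question is how far the electrons have moved at this geometry. The charges are IAO charges and the bond orders are of Wiberg's kind, in the IAO basis, at B3LYP-D3(BJ)/def2-SVP. The forming bonds show an N3-C5 bond order of 0.22 at the transition state and an N1-C9 bond order of 0.34. Inside the two partners the computed structure has an N3-N2 bond order of 1.42, an N2-N1 bond order of 2.10 and a C5-C9 bond order of 2.50. Taken bond by bond, N3-C5 stands at 18% of its change in bond order, and N1-C9 stands at 26% of its change in bond order. On average the two forming bonds stand at 22% of their change in bond order; the blind forecast that the transition state would be central does not hold: this is an early transition state.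

Between the partners, partner A has taken up 0.07 e of charge at the transition state, and partner B has given up 0.07 e of charge at the transition state. Turning to the frontier orbitals, the gap from the HOMO of partner A to the LUMO of partner B at B3LYP-D3(BJ)/def2-SVP, 7.3 eV, is larger than the gap from the HOMO of partner B to the LUMO of partner A at B3LYP-D3(BJ)/def2-SVP, 5.5 eV.

That leaves the energies. Here, unless something else is named, barriers are counted from the complex of the two partners and given in electronic energy, in the gas phase, at M06-2X/def2-TZVP//B3LYP-D3(BJ)/def2-SVP. Over the whole step, from one end of the path to the other, the calculation places a -62.4 kcal/mol reaction energy at M06-2X/def2-TZVP//B3LYP-D3(BJ)/def2-SVP in the gas phase, in electronic energy, between the minima at the two ends of the path. The cost of reaching the saddle point can be split between the partners and their contact: the 19.4 kcal/mol of electronic energy to distort partner A, the 7.8 kcal/mol of electronic energy to distort partner B and the electronic interaction energy of -14.1 kcal/mol between them add up to the barrier of 13.1 kcal/mol in electronic energy above the separated molecules at B3LYP-D3(BJ)/def2-SVP in the gas phase. The barrier asked for comes out as a 27.3 kcal/mol barrier at M06-2X/def2-TZVP//B3LYP-D3(BJ)/def2-SVP in the gas phase, in electronic energy, above the complex of the two partners; the blind forecast of 26.0 kcal/mol for the barrier in electronic energy above the complex of the two partners at M06-2X/def2-TZVP//B3LYP-D3(BJ)/def2-SVP in the gas phase came out 1.3 kcal/mol too low, which counts as a hit.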